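The first partner, `c1ccc([N+:1](=[CH2:3])[O-:8])cc1`, carries a phenyl ring on N1. N1 bears a formal positive charge and is drawn with a double bond to the methylene carbon C3 and a single bond to O8, which bears the formal negative charge. The second partner, `CC/[CH:2]=[CH:7]/C=O`, has a carbon-carbon double bond between C2 and C7. An ethyl group sits on C2 and an aldehyde group on C7.

The product `CC[C@@H:2]1[O:8][N:1](c2ccccc2)[CH2:3][C@H:7]1C=O` holds a ring of five atoms: C2, O8, N1, C3 and C7. Two bonds form, C3-C7 and O8-C2. C3-N1 drops to a single bond, and C7-C2 drops to a single bond. The phenyl ring stays on N1, the ethyl group on C2 and the aldehyde group on C7. At the transition state the reacting atoms form a ring of five atoms, in the endo arrangement, with the enal s-cis.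

What is open? How do the bonds change along the path, where does the transition state lie, how high is it, and where do the two new contacts stand at chosen points on the way?

Two conventions are needed for the walk along the path. On the energies, barriers are counted from the complex of the two partners; unless something else is named they are given in electronic energy, in the gas phase, at B3LYP-D3(BJ)/def2-SVP. On the bonds, by bond order is meant the Wiberg bond order in the IAO basis, by charge the IAO charge.

How many stages does the path have? In the calculation, along the path the bonds change in one stage.

Where do the carbon end and the oxygen end of the first partner stand near the reactant end of the stretch? The computed path shows that at 3% of the stretch of the path in which the bonds change the electronic energy at B3LYP-D3(BJ)/def2-SVP in the gas phase is 1.8 kcal/mol above the complex of the two partners, with C3-C7 at 2.81 Å (bond order 0.05), O8-C2 at 2.46 Å (0.10).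

The next thing to look for is the top of the profile. Where does it lie? On the computed path the transition state comes at 49% of the stretch of the path in which the bonds change. As for its character, judged by how far the bond changes have come, the transition state is early.

How high is that top? The geometry level yields a barrier in electronic energy above the complex of the two partners at B3LYP-D3(BJ)/def2-SVP in the gas phase that comes to 7.0 kcal/mol. A single-point energy on the same geometries yields a barrier in electronic energy above the complex of the two partners at ωB97M-V/def2-TZVP//B3LYP-D3(BJ)/def2-SVP in the gas phase that comes to 9.4 kcal/mol.

Each of the two new bonds has its own midpoint on the path. For the carbon-carbon contact, C3-C7 is half changed at 63% of the stretch of the path in which the bonds change. For the oxygen-carbon contact, O8-C2 is half changed at 55% of that stretch.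

Beyond the top, the things to look at are again the two closing distances of the ring, their bond orders, and the energy against the complex. What do they look like on the product side? There at 76% of the stretch of the path in which the bonds change the electronic energy at B3LYP-D3(BJ)/def2-SVP in the gas phase is 1.5 kcal/mol below the complex of the two partners, with C3-C7 at 1.96 Å (bond order 0.66), O8-C2 at 1.71 Å (0.72).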